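`CCO/[C:5](=[CH:9]\CCC[CH:8]=[CH2:1])[CH:3]=[CH2:7]`

An ethoxy group sits on C5, and C5 is double-bonded to C9 and singly bonded to C3, while C3 is double-bonded to C7. Three methylene groups link C9 to C8, and C8 is double-bonded to the methylene end C1. The step is drawn as `CCO/[C:5](=[CH:9]\CCC[CH:8]=[CH2:1])[CH:3]=[CH2:7]>>CCO[C:5]1=[CH:3][CH2:7][CH2:1][C@H:8]2CCC[C@@H:9]21`. The step drawn here, read from left to right, is an intramolecular Diels-Alder reaction. Two bonds form, C9-C8 and C7-C1. C9-C5, C3-C7 and C8-C1 each drop to a single bond, and C5-C3 rises to a double bond. The product holds a six-membered ring fused to a five-membered ring. The transition state on this path is trans.

The forecaster reasoned that the ethoxy group on C5 would lower the barrier, and it judged the effect modest because the partner was a plain terminal alkene. The forecaster expected the tether to supply much of the remaining help. The forecaster judged the height of the barrier from these two effects. Both new bonds should form through a single transition state, so the path should have one stage. The forecaster reasoned that the tether would pull C8 to C9 before C7 could reach C1, and it argued that C9 would carry the larger orbital coefficient. C9-C8 should therefore change before C7-C1. The forecaster reasoned that two sigma bonds gained for two pi bonds would release energy, so it expected an early transition state.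

The path can now be followed through the calculation. Unless something else is named, an energy here is an electronic energy at B3LYP-D3(BJ)/def2-SVP in the gas phase and a barrier is counted from the minimum at the reactant end of the path. Bond orders are Wiberg bond orders in the IAO basis. Where does the transition state lie? 44% of the stretch of the path in which the bonds change lies before the transition state. The forming bonds C9-C8 and C7-C1 are the ones to watch at that point: once 44% of the stretch of the path in which the bonds change lies behind, the electronic energy at B3LYP-D3(BJ)/def2-SVP in the gas phase has come to 20.2 kcal/mol above the minimum at the reactant end of the path; C9-C8 measures 2.23 Å (bond order 0.34), C7-C1 measures 2.29 Å (0.36). The climb to this saddle point comes out as a barrier of 25.3 kcal/mol in electronic energy above the minimum at the reactant end of the path at ωB97M-V/def2-TZVP//B3LYP-D3(BJ)/def2-SVP in the gas phase. The path's own profile has a barrier of 20.2 kcal/mol in electronic energy above the minimum at the reactant end of the path at B3LYP-D3(BJ)/def2-SVP in the gas phase. On the height of the climb, the blind forecast of 26.0 kcal/mol for the barrier in electronic energy above the minimum at the reactant end of the path at B3LYP-D3(BJ)/def2-SVP in the gas phase lies 5.8 kcal/mol over the calculated value.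

Do C9-C8 and C7-C1 change together or one after the other? The blind forecast that C9-C8 would change before C7-C1 along the path does not hold: along the path C7-C1 and C9-C8 change together. Bond by bond, C9-C8 is half changed at 54% of the stretch of the path in which the bonds change, and C7-C1 is half changed at 53% of that stretch. As for the place of the saddle point, the blind forecast that the transition state would be early holds: at the transition state the two forming bonds stand, on average, at 35% of their change in bond order; under 40% counts as early and over 60% as late, so it is early; the per cent of the stretch measures something else, the place on the way. The blind forecast that the path would run in one stage holds: the path has a single stage.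

Then C9-C8 and C7-C1 deserve a second look: once 73% of the stretch of the path in which the bonds change lies behind, the electronic energy at B3LYP-D3(BJ)/def2-SVP in the gas phase has come to 4.6 kcal/mol above the minimum at the reactant end of the path; C9-C8 measures 1.93 Å (bond order 0.75), C7-C1 measures 1.96 Å (0.80). The path goes on beyond the point at 73% of that stretch: the energy there is still 43.5 kcal/mol above the minimum at the product end of the path. The step has a reaction energy of -38.9 kcal/mol in electronic energy between the minima at the two ends of the path at B3LYP-D3(BJ)/def2-SVP in the gas phase.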